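The forecaster had before it the two drawn reactants, the drawn product, the list of bonds that change and the question asked; it had no geometry, no energy and no bond order. The structures are `[CH2:9]=[CH:3][C:2](=[CH2:7])CC` and `O=C1[CH:8]=[CH:1]CO1`, and partner A is `[CH2:9]=[CH:3][C:2](=[CH2:7])CC`, which bears C2, C3, C7 and C9, and partner B is `O=C1[CH:8]=[CH:1]CO1`, which bears C1 and C8. As drawn, C9-C8 forms and C7-C1 forms, which closes a new six-membered carbocycle fused to the lactone ring of `CC[C:2]1=[CH:3][CH2:9][C@@H:8]2C(=O)OC[C@@H:1]2[CH2:7]1`. C2 bears the ethyl group, C8 is the carbon bonded to the lactone carbonyl, and C1 is bonded to the ring methylene next to oxygen.

From these structures the forecaster reasoned that the alkyl-substituted partner would give electrons and that the carbonyl-conjugated partner would take them. It reasoned that such a pairing should keep the barrier moderate. The forecaster judged the ring alkene to be a partner with one activating group only, and it expected the climb to lie somewhat above that of a simple acrylate case. On the geometry, the forecaster argued that the ethyl group would push electron density toward C7 and that the carbonyl would leave C1 as the most electrophilic carbon of the alkene. It therefore expected C7-C1 to be the shorter of the two forming contacts at the saddle point and C9-C8 the longer, with a difference that should be noticeable but not extreme. The forecaster thought both contacts would still be long, and it expected a transition state of central character.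

The optimised saddle point, an endo arrangement in which the reacting atoms form a ring of six, can be taken one contact at a time. It shows C9-C8 measuring 2.34 Å at the transition state. For this contact, the forecast of 2.34 Å for C9-C8 was exactly right, which counts as a hit. The other forming bond appears with C7-C1 measuring 2.16 Å, and the forecast of 2.18 Å for C7-C1 was 0.02 Å too long, which counts as a hit. The motion across the saddle point is characterised by a single imaginary frequency of 479i cm-1.

The energy requires a convention, stated once: barriers are counted from the separated molecules; unless something else is named they are given in electronic energy, in the gas phase, at ωB97M-V/def2-TZVP//B3LYP-D3(BJ)/def2-SVP. On the geometry-optimisation level itself the calculation gives a barrier of 12.5 kcal/mol in electronic energy above the separated molecules at B3LYP-D3(BJ)/def2-SVP in the gas phase. The refined single-point energy yields a barrier of 19.5 kcal/mol in electronic energy above the separated molecules at ωB97M-V/def2-TZVP//B3LYP-D3(BJ)/def2-SVP in the gas phase. The blind forecast of 20.5 kcal/mol for the barrier in electronic energy above the separated molecules at ωB97M-V/def2-TZVP//B3LYP-D3(BJ)/def2-SVP in the gas phase was 1.0 kcal/mol too high, which counts as a hit.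

What remains is the position of the saddle point along the path, which is read from bond orders; bond orders are Wiberg bond orders in the IAO basis and charges are IAO charges, at B3LYP-D3(BJ)/def2-SVP. In these terms, C9-C8 has covered 30% of the way to its product bond order at the transition state, and C7-C1 has covered 41% of the way to its product bond order. On average the two forming bonds stand at 35% of their change in bond order. Regarding the character of the transition state, the blind forecast that the transition state would be central does not hold: the saddle point is early.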